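Which bonds have to be made and broken, and between which labelled atoms, in the step `COC(=O)[C:5]#[N+:1][S-:3].O=C/[CH:2]=[CH:8]/c1ccco1>>COC(=O)[C:5]1=[N:1][S:3][C@@H:8](c2ccco2)[C@@H:2]1C=O`?

The step drawn here, read from left to right, is a 1,3-dipolar cycloaddition of a nitrile sulfide to an alkene.

Two bonds form: C5-C2 and S3-C8. Neither molecule loses an atom, and the drawing shows no pair of atoms parted. C5-N1 is a triple bond on the left and a double bond on the right, and C2-C8 drops to a single bond.

The left side holds two molecules. In the nitrile sulfide `COC(=O)[C:5]#[N+:1][S-:3]`, C5 is the carbon of the dipole and carries a methyl ester group, joined through the carbonyl carbon. N1 is the central atom, with a formal positive charge, and S3 is the terminal atom, with a formal negative charge. The alkene `O=C/[CH:2]=[CH:8]/c1ccco1` has one hydrogen on each of its two carbons. C2 also carries an aldehyde group, and C8 carries a furan ring, joined through the ring carbon next to the furan oxygen. The aldehyde group and the furan ring are drawn trans across C2-C8.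

The right side is one neutral molecule, `COC(=O)[C:5]1=[N:1][S:3][C@@H:8](c2ccco2)[C@@H:2]1C=O`, with a five-membered ring of three carbons, one nitrogen and one sulfur. Going round the ring from C5, one meets N1, S3, C8 and C2. S3 has two neighbours in the product, N1 and C8, and it carries no formal charge, as N1 carries none. C2 and C8 are stereocentres, each drawn with a defined configuration.

By reaction energy is meant the difference between the separate, relaxed molecules of the two sides; the geometries come from B3LYP-D3(BJ)/def2-SVP and stay the same at both levels; all energies are electronic energies in the gas phase.

For this step the calculation gives a reaction energy of -40.2 kcal/mol at B3LYP-D3(BJ)/def2-SVP and of -36.2 kcal/mol at B3LYP-D3(BJ)/def2-TZVP: a shift of +4.0 kcal/mol.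

Among the 792 steps counted for this class, the shift has a median of +3.6 kcal/mol, eight of ten from +2.7 kcal/mol to +4.7 kcal/mol; this step, one of those counted, lies inside that span.

As to a further step of the class, its reaction energy at B3LYP-D3(BJ)/def2-SVP plus 3.6 kcal/mol stands for the one at B3LYP-D3(BJ)/def2-TZVP; the margin is 1.1 kcal/mol (how far the span above reaches from its median); the margin is on the shift between the two levels alone, not on how accurate either level is.

Applied to this step, the rule turns -40.2 kcal/mol into -36.6 kcal/mol (plus 3.6 kcal/mol); at B3LYP-D3(BJ)/def2-TZVP the calculation gives -36.2 kcal/mol; 0.4 kcal/mol apart, inside the margin. B3LYP-D3(BJ)/def2-TZVP puts this step's reaction energy too high: on the same geometries ωB97M-V/def2-TZVP gives -51.3 kcal/mol.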